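Let us start with what is drawn on the board. The reactant is `CC(=O)N[C@:6](C)([CH2:9][CH:2]=[CH2:5])[CH:3]=[CH2:4]`. C6 carries four different things: a methyl group, the nitrogen of the acetamido group, the vinyl group that starts at C3, and the methylene C9 of an allyl group. From C6 we can walk two ways to a terminal alkene carbon, through C3 to C4, and through C9 and C2 to C5. The product is `CC(=O)N/[C:6](C)=[CH:3]/[CH2:4][CH2:5][CH:2]=[CH2:9]`. Comparing the two drawings, C5-C4 forms and C9-C6 breaks. C6-C3 rises to a double bond and C2-C9 rises to a double bond. C3-C4 drops to a single bond, and C5-C2 drops to a single bond. At the transition state the reacting atoms form a ring of six atoms, in the boat shape.

What would one expect with nothing but these drawings? The forecaster reasoned that the nitrogen lone pair next to C6 should stabilise whatever partial positive or radical character appears there as the bond stretches, so the breaking of C9-C6 should run ahead of the making of C5-C4. The forecaster judged the product to be the better off of the two, with its nitrogen conjugated to the new double bond and the quaternary carbon gone, and it reasoned that such a driving force should pull the transition state toward the reactant side. The boat was expected to cost extra through the eclipsing of the two allyl parts, while the substituent on C6 and the driving force should take something off again. The forecaster pictured a single smooth passage, and no intermediate was expected on the way.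

Now we walk the path, and we need our conventions. For energies, what follows is electronic energy at B3LYP-D3(BJ)/def2-SVP in the gas phase wherever nothing else is named, with each barrier counted from the minimum at the reactant end of the path. For the bonds, bond orders are Wiberg bond orders in the IAO basis and charges are IAO charges.

We look at the two sigma bonds at the start of the stretch: 2% into the stretch of the path in which the bonds change, the electronic energy at B3LYP-D3(BJ)/def2-SVP in the gas phase stands at 18.2 kcal/mol above the minimum at the reactant end of the path; C5-C4 is 2.76 Å long (bond order 0.02), C9-C6 is 1.72 Å long (0.86).

Where does the top lie? Our walk reaches a barrier of 36.5 kcal/mol in electronic energy above the minimum at the reactant end of the path at B3LYP-D3(BJ)/def2-SVP in the gas phase. On the same geometries, the second functional yields a barrier of 46.6 kcal/mol in electronic energy above the minimum at the reactant end of the path at ωB97M-V/def2-TZVP//B3LYP-D3(BJ)/def2-SVP in the gas phase. On the height, the blind forecast of 35.0 kcal/mol for the barrier in electronic energy above the minimum at the reactant end of the path at B3LYP-D3(BJ)/def2-SVP in the gas phase came out 1.5 kcal/mol too low, which counts as a hit. As to where that top sits among the bond changes, the blind forecast that the transition state would be early does not hold: judged by how far the bond changes have come, the transition state is central.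

Next we go beyond the top and look at the same two bonds again. Which of them now holds the two allyl parts? 74% into the stretch of the path in which the bonds change, the electronic energy at B3LYP-D3(BJ)/def2-SVP in the gas phase stands at 29.1 kcal/mol above the minimum at the reactant end of the path; C5-C4 is 2.05 Å long (bond order 0.67), C9-C6 is 2.53 Å long (0.10).

That leaves two questions about how the changes are spread along the path. Concerning the sequence, the blind forecast that C9-C6 would change before C5-C4 along the path holds: along the path C9-C6 changes before C5-C4. The forecast that the path would run in one stage holds: along the path the bonds change in one stage.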